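Faced with `[C-:6]#[O+:3].N[C:1](=O)[N:2]=C=O>>N[C:1](=O)[C:6](=[O:3])[N:2]=C=O`, the forecaster thought of an insertion of carbon monoxide into the C1-N2 bond. Partner A is `[C-:6]#[O+:3]`, which bears O3 and C6, and partner B is `N[C:1](=O)[N:2]=C=O`, which bears C1 and N2. In the drawn product C6 is bonded to both C1 and N2, and the C1-N2 bond is lost, while C1 keeps its amino group and its carbonyl oxygen. The forecaster pictured one concerted motion. It reasoned that C6 would attack C1 as the C1-N2 bond stretched, and that N2 would swing onto C6. The forecaster expected a small triangle of C1, N2 and C6 at the transition state.

The forecaster reasoned that C1 would be a genuinely electrophilic acyl carbon, and that the isocyanate nitrogen N2 would be a tolerable leaving group. It judged carbon monoxide a weak nucleophile and a weak electrophile at the same carbon, and it reasoned that this carbon would have to play both roles. The forecaster argued that the barrier would come from two costs: breaking a carbon-nitrogen bond with partial double-bond character and forcing a three-membered geometry. It reasoned that both new bonds to C6 would have to be advanced before the breaking bond could let go. The forecaster expected a central transition state. It expected C1-N2 to be stretched yet unsevered and C6-C1 to be still fairly long.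

Start with the bond that the drawn product has lost. Along the path the calculation has C1-N2 measuring 1.42 Å at the reactant end of the path and C1-N2 measuring 1.88 Å at the transition state. The forecast of 1.90 Å for C1-N2 came out 0.02 Å too long, which counts as a hit.

Consider now the carbon-carbon bond that joins the two molecules in the product. The optimised structures have C6-C1 measuring 1.55 Å at the product end of the path and C6-C1 measuring 1.68 Å at the transition state. The forecast of 1.95 Å for C6-C1 came out 0.27 Å too long.

The remaining new bond joins the carbon of partner A to the nitrogen. For this contact the computed path has C6-N2 measuring 1.38 Å at the product end of the path and C6-N2 measuring 2.14 Å at the transition state. C6-N2 at the transition state, 2.14 Å, is longer than C1-N2, 1.88 Å.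

How far have the bonds come at the saddle point? The charges are IAO charges and the bond orders are of Wiberg's kind, in the IAO basis, at B3LYP-D3(BJ)/def2-SVP. The structure carries C6-C1 with a bond order of 0.67 at the transition state, C6-N2 with a bond order of 0.24 and C1-N2 with a bond order of 0.37. Within partner A the calculation locates C6-O3 with a bond order of 2.34. C6-C1 has made 77% of its change in bond order, and C1-N2 has made 63% of its change in bond order. C6-N2 has made 22% of its change in bond order. The three forming and breaking bonds have made 54% of their change in bond order on average. The blind forecast that the transition state would be central holds: this is a central transition state.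

As for the sequence, along the path C6-C1 changes before C6-N2, and along the path C1-N2 changes before C6-N2. The forecast that both new bonds to C6 would be advanced before the breaking bond let go does not hold for C6-N2. The path has a single stage.

The charges can be read atom by atom, each beside its starting value. The nitrogen carries -0.37 e on N2 at the reactant end of the path and -0.52 e on N2 at the transition state. The carbon of partner A carries 0.19 e on C6 at the reactant end of the path and 0.40 e on C6 at the transition state.

The frontier orbitals of the two molecules offer two possible pairings. The gap from the HOMO of partner A to the LUMO of partner B at B3LYP-D3(BJ)/def2-SVP, 9.9 eV, is larger than the gap from the HOMO of partner B to the LUMO of partner A at B3LYP-D3(BJ)/def2-SVP, 6.9 eV.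

What does it cost to reach this structure? What follows is electronic energy at ωB97M-V/def2-TZVP on geometries from B3LYP-D3(BJ)/def2-SVP in the gas phase wherever nothing else is named, with each barrier counted from the complex of the two partners. The reshaping of each molecule is the natural place to begin. The electronic distortion energy of partner B at B3LYP-D3(BJ)/def2-SVP in the gas phase, 45.8 kcal/mol, is larger than that of partner A, 0.1 kcal/mol. The 0.1 kcal/mol of electronic energy to distort partner A, the 45.8 kcal/mol of electronic energy to distort partner B and the electronic interaction energy of 8.5 kcal/mol between them add up to the barrier of 54.4 kcal/mol in electronic energy above the separated molecules at B3LYP-D3(BJ)/def2-SVP in the gas phase.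

The balance of the whole step is a -5.6 kcal/mol reaction energy in electronic energy between the minima at the two ends of the path at ωB97M-V/def2-TZVP//B3LYP-D3(BJ)/def2-SVP in the gas phase. For the climb itself the calculation gives a 60.9 kcal/mol barrier in electronic energy above the complex of the two partners at ωB97M-V/def2-TZVP//B3LYP-D3(BJ)/def2-SVP in the gas phase. The blind forecast of 52.0 kcal/mol for the barrier in electronic energy above the complex of the two partners at ωB97M-V/def2-TZVP//B3LYP-D3(BJ)/def2-SVP in the gas phase came out 8.9 kcal/mol too low.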